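Student: How high is the barrier when the carboxyl carbon in this acid moves from one end of a three-carbon unit to the other, and what does the saddle point look like?

Tutor: Begin with what the forecaster could see. It had the two drawn structures, the list of bonds that change, the level and the medium. It had no number of the calculation. The reactant is `C=[C:7]([C:8](=O)O)[C:2](C)=[CH2:5]` and the product is `C=[C:7]=[C:2](C)[CH2:5][C:8](=O)O`. Read the drawings side by side. In the reactant the carboxyl carbon C8 is bonded to C7, C7 is bonded to C2, and C2 has a double bond to the methylene carbon C5. In the product C8 is bonded to C5. So C8-C7 breaks and C8-C5 forms. Beside them, C7-C2 rises to a double bond and C2-C5 drops to a single bond. C7 keeps its double bond to the unlabelled methylene carbon, so in the product it has two double bonds. The four reacting atoms C8, C7, C2 and C5 form a ring at the transition state.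

Now the forecast. The forecaster reasoned that the reactant has a conjugated diene with one double bond also conjugated to the carbonyl group. It thought that the product gives this up for a cumulated pair of double bonds and an acid group on a saturated carbon. The product should therefore lie above the reactant, and the transition state was expected to be late. The forecaster argued that the migrating carbon would have to bridge C7 and C5 in a narrow four-centre arrangement with poor overlap. It reasoned that the carbonyl group and the methyl group on C2 would help only slightly, so the barrier should be very high. Both distances to C8 were expected to be long, and the forming bond was expected to be the shorter of the two.

Next, the geometry of the saddle point. The calculation gives C8-C5 at 1.84 Å and C8-C7 at 1.77 Å at the transition state. For the bond orders a convention is needed: bond orders are Wiberg bond orders in the IAO basis and charges are IAO charges, at B3LYP-D3(BJ)/def2-SVP on the data set's geometries. The calculation gives a C8-C5 bond order of 0.58 at the transition state and a C8-C7 bond order of 0.61. On how far each has come: C8-C5 has made 60% of its change in bond order, and C8-C7 has made 35% of its change in bond order. For the pair, on average the two forming and breaking bonds stand at 48% of their change in bond order. The other two sides of the ring show a C7-C2 bond order of 1.49 and a C2-C5 bond order of 1.23.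

Now the energies, and here too a convention: energies are given in electronic energy at B3LYP-D3/TZVP in the gas phase, unless something else is named, and a barrier is counted from the reactant as the data set optimised it on its own. The RGD1 data set gives the energies, at B3LYP-D3/TZVP; ours, on the set's geometries, are the bond orders and charges, at B3LYP-D3(BJ)/def2-SVP; the set assigned the saddle point to this reaction with a trained classifier, and it reports no path followed from it at a DFT level. The calculation gives an 80.0 kcal/mol barrier in electronic energy at B3LYP-D3/TZVP in the gas phase (above the reactant as the data set optimised it on its own). Between the two sides it gives a reaction energy in electronic energy at B3LYP-D3/TZVP in the gas phase (between the molecules of the two sides, each as the data set optimised it on its own) that comes to 10.1 kcal/mol. For the way back it gives a reverse barrier in electronic energy at B3LYP-D3/TZVP in the gas phase (above the product as the data set optimised it on its own) that comes to 69.9 kcal/mol.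

That leaves the verdicts, item by item. On the barrier: the blind forecast of 55.0 kcal/mol for the barrier in electronic energy at B3LYP-D3/TZVP in the gas phase (above the reactant as the data set optimised it on its own) came out 25.0 kcal/mol too low. On the forming bond: the blind forecast of 2.10 Å for C8-C5 at the transition state came out 0.26 Å too long. On the breaking bond: the forecast of 2.25 Å for C8-C7 came out 0.48 Å too long. On the position of the saddle point: the blind forecast that the transition state would be late does not hold: this is a central transition state.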